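`CN(C)[C:9]([O:2][C@@H:8](C(=O)C(F)(F)F)[CH:1]=[CH2:7])=[CH2:6]`

Question: how high is the barrier of the step below, and how far does the number differ from level to level on the same optimised structures?

The six atoms C6, C9, O2, C8, C1 and C7 make up the ring of reacting atoms at the saddle point of this step, and that ring is a boat: `CN(C)[C:9]([O:2][C@@H:8](C(=O)C(F)(F)F)[CH:1]=[CH2:7])=[CH2:6]>>CN(C)[C:9](=[O:2])[CH2:6][CH2:7]/[CH:1]=[CH:8]/C(=O)C(F)(F)F`.

In the reactant, O2 links C9 to C8. C9 carries the dimethylamino group and a double bond to the methylene end C6. C8 carries the carbonyl group that bears the trifluoromethyl group, and also C1, which has a double bond to the methylene end C7. Reading across the arrow, C6-C7 forms and O2-C8 breaks. C9-O2 rises to a double bond and C8-C1 rises to a double bond, while C6-C9 drops to a single bond and C1-C7 drops to a single bond. The product is thus a dimethylamide with an open chain. The step drawn here, read from left to right, is a Claisen-type [3,3]-sigmatropic rearrangement of an allyl vinyl or allyl aryl ether, sulfide or amine. At the saddle point, the non-reacting carbonyl group on C8 is s-cis: its oxygen lies on the same side of its bond to C8 as the forming double bond C8-C1.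

The saddle point and the minima on both sides were optimised at B3LYP-D3(BJ)/def2-SVP, and every other level here is a single point on those geometries. What barrier does each level give, what reaction energy, and how large are the shifts?

For the energies, here the level is B3LYP-D3(BJ)/def2-SVP in the gas phase, energies are told in electronic energy and a barrier is measured from the reactant at its lowest located minimum, save where something else is named. The step has to pass a barrier of 16.9 kcal/mol above the reactant at its lowest located minimum, in electronic energy at B3LYP-D3(BJ)/def2-SVP in the gas phase. The single point with the dispersion term taken away gives a barrier of 16.4 kcal/mol above the reactant at its lowest located minimum, in electronic energy at B3LYP/def2-SVP//B3LYP-D3(BJ)/def2-SVP in the gas phase. The single point in the other basis set gives a barrier of 16.0 kcal/mol above the reactant at its lowest located minimum, in electronic energy at B3LYP-D3(BJ)/6-31G(d)//B3LYP-D3(BJ)/def2-SVP in the gas phase.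

Now the two ends of the step. Between its minima the calculation arrives at a reaction energy that comes to -39.3 kcal/mol between the reactant and the product, each at its lowest located minimum, in electronic energy at B3LYP-D3(BJ)/def2-SVP in the gas phase. The next single point yields a reaction energy that comes to -45.4 kcal/mol between the reactant and the product, each at its lowest located minimum, in electronic energy at B3LYP/def2-SVP//B3LYP-D3(BJ)/def2-SVP in the gas phase. The last one yields a reaction energy that comes to -39.8 kcal/mol between the reactant and the product, each at its lowest located minimum, in electronic energy at B3LYP-D3(BJ)/6-31G(d)//B3LYP-D3(BJ)/def2-SVP in the gas phase.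

That leaves the shifts of the barrier, in the same order. At B3LYP-D3(BJ)/def2-SVP, in electronic energy, the D3(BJ) dispersion term moves the barrier, counted from the reactant at its lowest located minimum, by 0.5 kcal/mol: the two values count as about the same. Turning to the basis set, in electronic energy in the gas phase, the change from B3LYP-D3(BJ)/def2-SVP to B3LYP-D3(BJ)/6-31G(d)//B3LYP-D3(BJ)/def2-SVP moves the barrier, counted from the reactant at its lowest located minimum, by 0.9 kcal/mol: the two values count as about the same.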